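The bonds to make and break, read off `[CH:6]#[N+:7][NH-:9].CC(=O)O[CH:4]=[CH2:8]>>CC(=O)O[C@@H:4]1[CH:6]=[N:7][NH:9][CH2:8]1`: C6-C4 and N9-C8 form, C6-N7 goes from a triple bond to a double bond, and C4-C8 drops to a single bond. The step drawn here, read from left to right, is a 1,3-dipolar cycloaddition of a nitrile imine to an alkene.

Take the three-atom chain C6, N7, N9 in `[CH:6]#[N+:7][NH-:9]`. C6 carries one hydrogen and is triple-bonded to N7. N7 carries the formal positive charge and bears no hydrogen. N9 carries the formal negative charge and one hydrogen. Those two hydrogens are the only substituents on the chain. The other molecule, `[CH2:8]=[CH:4]OC(C)=O`, is vinyl acetate, and C4 and C8 are its two alkene carbons. C4 carries one hydrogen and the ester oxygen of the acetate group, and C8 is the bare methylene end. The acetate group is drawn unchanged on both sides of the arrow.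

The pairing as drawn runs end to end. C6, the carbon end of the chain, bonds to C4, the carbon with the acetate group. N9, the nitrogen end, bonds to C8, the methylene end.

In `CC(=O)O[C@@H:4]1[CH:6]=[N:7][NH:9][CH2:8]1` the new feature is a five-membered ring of C4, C6, N7, N9 and C8, and the formal charges are gone. C4 is now a stereocentre bearing the acetate group and one hydrogen. C6 bears its hydrogen and a double bond to N7, and N9 bears its hydrogen and the new bond to C8. N7-N9 is drawn as a single bond on both sides.

Both barriers are electronic energies in the gas phase, counted from the separated molecules, on geometries from B3LYP-D3(BJ)/def2-SVP. This step's barrier is 13.3 kcal/mol at B3LYP/def2-SVP and 6.7 kcal/mol at B3LYP-D3(BJ)/def2-SVP: it moves by -6.6 kcal/mol. Over 173 steps of the class, computed alike, that change has a median of -6.6 kcal/mol; its middle eight tenths run from -7.9 kcal/mol to -5.7 kcal/mol: this step lies inside that span. Add the class's median to a barrier at B3LYP/def2-SVP: in eight of ten or more of these steps the sum lay within 1.3 kcal/mol of the barrier at B3LYP-D3(BJ)/def2-SVP; on a next step of the class allow for as much. On this step itself 13.3 kcal/mol with the median added gives 6.7 kcal/mol, 0.0 kcal/mol from the 6.7 kcal/mol at B3LYP-D3(BJ)/def2-SVP: within that allowance; without the median added the miss is 6.6 kcal/mol; this step is one of the 173 steps counted.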